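Study note on one step. What the forecaster had: the structures, the bonds that change, the level, the medium and the question asked. What it lacked: every number of the calculation.

The reaction in front of it: `C1CC1[N+:5](=[CH2:6])[O-:7].C[C:2](C)=[CH:4]C(F)(F)F>>C[C:2]1(C)[O:7][N:5](C2CC2)[CH2:6][C@@H:4]1C(F)(F)F`. The step drawn here, read from left to right, is a 1,3-dipolar cycloaddition of a nitrone to an alkene. Partner A is `[CH2:6]=[N+:5]([O-:7])C1CC1`, which bears N5, C6 and O7, and partner B is `C[C:2](C)=[CH:4]C(F)(F)F`, which bears C2 and C4.

Reading the drawing: C2 carries two methyl groups, C4 carries the trifluoromethyl group, C6 is a methylene end bonded to N5, and N5 also carries O7 and the cyclopropyl ring. The bonds C6-C4 and O7-C2 form, and the product holds a ring of five atoms.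

The forecaster reasoned that the two ends of the alkene would behave differently. It thought, probably wrongly, that the trifluoromethyl group would make C4 the electrophilic end, which is more likely the far carbon, C2. It mistook the unsubstituted methylene end C6 for the nucleophilic terminus of the dipole, which in a nitrone is the oxygen, and so reasoned that C6 should reach C4 first. O7 would have to push past the two methyl groups on C2, so the carbon-oxygen bond should lag and should stay clearly longer.

The barrier was a matter of weighing two sides. The forecaster argued that the trifluoromethyl group should lower the acceptor orbital of the alkene and that the cyclopropyl group should donate mildly. It reasoned that bonding to the doubly methylated carbon and bending the alkene would cost energy against that. The forecaster concluded that these would balance into one estimate of the barrier. The forecaster pictured both new bonds as partly formed and the alkene as partly pyramidalized, and it concluded that the transition state would sit in the middle of the path.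

Now the calculation. The path runs in one stage, and along the path C6-C4 and O7-C2 change together. The saddle point has a single imaginary frequency of 364i cm-1.

Start with the carbon-carbon contact. The optimised structure has C6-C4 measuring 2.23 Å at the transition state. The forecast of 2.15 Å for C6-C4 proved 0.08 Å too short, which counts as a hit.

Then the contact to oxygen, where the same structure has O7-C2 measuring 2.09 Å. The forecast of 2.40 Å for O7-C2 proved 0.31 Å too long.

For scale, the path ends with C6-C4 measuring 1.54 Å at the product end of the path and O7-C2 measuring 1.46 Å.

The imaginary mode deserves a look as well. C6-C4 makes up 62% of the stretching of the two forming bonds in the imaginary mode, and O7-C2 makes up 38% of the stretching of the two forming bonds in the imaginary mode.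

Next the bonding. The bond orders are of Wiberg's kind, in the IAO basis and the charges are IAO charges, at B3LYP-D3(BJ)/def2-SVP. The saddle point carries a C6-C4 bond order of 0.36 at the transition state and an O7-C2 bond order of 0.34. Alongside them stand a C6-N5 bond order of 1.40, a C4-C2 bond order of 1.43 and an N5-O7 bond order of 1.20. The two forming bonds have made 37% of their change in bond order on average, and at the transition state, C6-C4 and O7-C2 are about equally far along. The step has a synchronicity of 1.00 at the transition state. The blind forecast that the transition state would be central does not hold: the saddle point is early.

Charge between the molecules is worth noting too. At the saddle point, partner A has given up 0.03 e of charge at the transition state, and partner B has taken up 0.03 e of charge at the transition state.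

Then the frontier orbitals, with the HOMO of partner A at -6.1 eV at B3LYP-D3(BJ)/def2-SVP and the LUMO of partner B at -0.6 eV at B3LYP-D3(BJ)/def2-SVP. The gap from the HOMO of partner A to the LUMO of partner B at B3LYP-D3(BJ)/def2-SVP, 5.5 eV, is smaller than the gap from the HOMO of partner B to the LUMO of partner A at B3LYP-D3(BJ)/def2-SVP, 6.7 eV.

Energies close the note. Unless something else is named, an energy here is an electronic energy at ωB97M-V/def2-TZVP on geometries from B3LYP-D3(BJ)/def2-SVP in the gas phase and a barrier is counted from the separated molecules. The transition state computed for this step is the exo one; the endo one lies lower in energy. Over the whole step there is a reaction energy of -36.8 kcal/mol at ωB97M-V/def2-TZVP//B3LYP-D3(BJ)/def2-SVP in the gas phase, in electronic energy, between the separate, relaxed molecules of the two sides. The climb to the saddle point comes to a 12.7 kcal/mol barrier at ωB97M-V/def2-TZVP//B3LYP-D3(BJ)/def2-SVP in the gas phase, in electronic energy, above the separated molecules. The blind forecast of 13.0 kcal/mol for the barrier in electronic energy above the separated molecules at ωB97M-V/def2-TZVP//B3LYP-D3(BJ)/def2-SVP in the gas phase proved 0.3 kcal/mol too high, which counts as a hit.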